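Faced with `CC[C@:1]1(c2ccc(Br)cc2)[CH2:6][C:9](=O)[O:8]1>>CC[C:1](c1ccc(Br)cc1)=[O:8].O=[C:9]=[CH2:6]`, the forecaster thought of a single molecule that would fall apart into two unsaturated fragments.

The drawn reactant holds a four-membered ring of C1, C6, C9 and O8. C1 bears the ethyl group and the bromophenyl group, C6 is a methylene, and C9 carries the exocyclic carbonyl oxygen. Nothing is added and nothing else leaves. Reading the two sides against each other, C6-C1 and O8-C9 break. C1-O8 rises to a double bond in the ketone, which keeps the ethyl and bromophenyl groups on C1. C6-C9 rises to a double bond in the ketene, where C9 still holds its carbonyl oxygen. As drawn, from left to right, this step is a [2+2] cycloreversion of a beta-lactone to a ketene and a carbonyl compound.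

Which of the two breaking bonds would carry the motion, for someone with only the structures? The forecaster reasoned that C6-C1 should stretch with C1 taking on cationic character. That character was expected to find help from the ring oxygen, the ethyl group and the bromophenyl ring. C6 should take on enolate-like character spread onto the acyl carbonyl. The forecaster judged the acyl-oxygen bond to be strong. It reasoned that O8-C9 should give way only once the C6-C9 unit had begun to acquire ketene character.

What would that mean for the shape of the transition state? The forecaster expected C6-C1 to be long there, while O8-C9 should be stretched but still clearly bonded. The forecaster concluded that one bond well along and the other partly changed should place the transition state roughly midway overall, and it judged that point central.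

How high should the climb be? The loss of the four-membered ring should help, and the aryl group and the oxygen should ease the cost of cationic character at C1. The forecaster argued that two strong sigma bonds would have to go, and it thought the ketone and the ketene would give back little of that cost. The forecaster reasoned from these items to a figure for the barrier.

Does anything stand between the two ends of the path? The path runs in one stage.

Now the energies. What follows is electronic energy with zero-point energy at ωB97M-V/def2-TZVP on geometries from B3LYP-D3(BJ)/def2-SVP in the gas phase wherever nothing else is named, with each barrier counted from the reactant at its lowest located minimum. Between the two sides of the step the calculation finds a reaction energy in electronic energy with zero-point energy between the separate, relaxed molecules of the two sides at ωB97M-V/def2-TZVP//B3LYP-D3(BJ)/def2-SVP in the gas phase that comes to 22.4 kcal/mol. The climb to the saddle point comes out as a barrier of 52.2 kcal/mol in electronic energy with zero-point energy above the reactant at its lowest located minimum at ωB97M-V/def2-TZVP//B3LYP-D3(BJ)/def2-SVP in the gas phase. The blind forecast of 52.0 kcal/mol for the barrier in electronic energy with zero-point energy above the reactant at its lowest located minimum at ωB97M-V/def2-TZVP//B3LYP-D3(BJ)/def2-SVP in the gas phase lies 0.2 kcal/mol under the calculated value and counts as a hit.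

How long is the carbon-carbon bond of the ring at the top of that climb? The path opens with a C6-C1 distance of 1.55 Å at the reactant end of the path and goes on to a C6-C1 distance of 2.43 Å at the transition state. The forecast of 2.20 Å for C6-C1 is 0.23 Å shorter than the calculated value.

The acyl-oxygen bond is the next question. The calculation starts from an O8-C9 distance of 1.37 Å at the reactant end of the path and arrives at an O8-C9 distance of 1.61 Å at the transition state. The forecast of 1.80 Å for O8-C9 is 0.19 Å longer than the calculated value.

How far have the bonds come at the saddle point? The charges are IAO charges and the bond orders are of Wiberg's kind, in the IAO basis, at B3LYP-D3(BJ)/def2-SVP. The two breaking bonds stand at a bond order of 0.28 for C6-C1 at the transition state and a bond order of 0.61 for O8-C9. The remaining ring bonds carry a bond order of 1.37 for C6-C9 and a bond order of 1.26 for C1-O8. C6-C1 has covered 71% of the way to its product bond order, and O8-C9 has covered 41% of the way to its product bond order. At the transition state, C6-C1 is further along than O8-C9. The two breaking bonds have made 56% of their change in bond order on average at the transition state. The blind forecast that the transition state would be central holds: the saddle point is central.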